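Notes to self, for later. The bonds to make in `C/[CH:4]=[CH:9]\[CH:7]=[CH2:6].COC(=O)C[CH:2]=[O:5]>>COC(=O)C[C@H:2]1[C@@H:4](C)[CH:9]=[CH:7][CH2:6][O:5]1` are C4-C2 and C6-O5, and those are the two new bonds. Nothing is drawn as breaking outright; the other changes are changes of order. C2-O5 drops to a single bond. C4-C9 drops to a single bond. C7-C6 drops to a single bond. C9-C7 rises to a double bond.

Reading the product off the drawing: C2, C4, C9, C7, C6 and O5 make up a ring of six atoms, with one oxygen in it. C4 carries the methyl group. C2 carries the methylene that leads to the ester group.

As drawn, from left to right, this step is a hetero-Diels-Alder reaction of a diene with a heterodienophile.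

At the saddle point the reacting atoms form a ring of six atoms, and the shape is exo. That structure and the minima on both sides were optimised at B3LYP-D3(BJ)/def2-SVP, and every other level here is a single point on those geometries. Open questions: how high does each level place this saddle point? Where does each level place the product side? How far does each barrier stand from the one at the geometry's own level?

Unless the sentence names something else, read every energy as electronic energy at B3LYP-D3(BJ)/def2-SVP in the gas phase and every barrier as measured from the separated molecules. The starting number is a barrier that comes to 24.2 kcal/mol above the separated molecules, in electronic energy at B3LYP-D3(BJ)/def2-SVP in the gas phase. Changing the basis set alone yields a barrier that comes to 28.3 kcal/mol above the separated molecules, in electronic energy at B3LYP-D3(BJ)/def2-TZVP//B3LYP-D3(BJ)/def2-SVP in the gas phase. The next single point, on the basis set of the geometry, brings a barrier that comes to 22.8 kcal/mol above the separated molecules, in electronic energy at PBE0-D3(BJ)/def2-SVP//B3LYP-D3(BJ)/def2-SVP in the gas phase. Then comes a level with a basis set of its own, and the calculation arrives at a barrier that comes to 25.6 kcal/mol above the separated molecules, in electronic energy at M06-2X/6-31G(d)//B3LYP-D3(BJ)/def2-SVP in the gas phase. Two levels on one shared basis set remain. The first of them has a barrier that comes to 31.9 kcal/mol above the separated molecules, in electronic energy at ωB97X-D/def2-TZVP//B3LYP-D3(BJ)/def2-SVP in the gas phase. The second has a barrier that comes to 29.9 kcal/mol above the separated molecules, in electronic energy at ωB97M-V/def2-TZVP//B3LYP-D3(BJ)/def2-SVP in the gas phase.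

Now the product side, `COC(=O)C[C@@H]1OCC=C[C@@H]1C`, in the same order of levels. The series opens with a -27.7 kcal/mol reaction energy between the separate, relaxed molecules of the two sides, in electronic energy at B3LYP-D3(BJ)/def2-SVP in the gas phase, and next stands a -20.4 kcal/mol reaction energy between the separate, relaxed molecules of the two sides, in electronic energy at B3LYP-D3(BJ)/def2-TZVP//B3LYP-D3(BJ)/def2-SVP in the gas phase. After those come a -35.9 kcal/mol reaction energy between the separate, relaxed molecules of the two sides, in electronic energy at PBE0-D3(BJ)/def2-SVP//B3LYP-D3(BJ)/def2-SVP in the gas phase and a -34.9 kcal/mol reaction energy between the separate, relaxed molecules of the two sides, in electronic energy at M06-2X/6-31G(d)//B3LYP-D3(BJ)/def2-SVP in the gas phase. The series ends with a -26.9 kcal/mol reaction energy between the separate, relaxed molecules of the two sides, in electronic energy at ωB97X-D/def2-TZVP//B3LYP-D3(BJ)/def2-SVP in the gas phase and a -28.9 kcal/mol reaction energy between the separate, relaxed molecules of the two sides, in electronic energy at ωB97M-V/def2-TZVP//B3LYP-D3(BJ)/def2-SVP in the gas phase.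

Back to the barriers, this time as shifts against the geometry's own level. Take the change of basis set again: from B3LYP-D3(BJ)/def2-SVP to B3LYP-D3(BJ)/def2-TZVP//B3LYP-D3(BJ)/def2-SVP the barrier, counted from the separated molecules, rises by 4.1 kcal/mol; both barriers are in electronic energy in the gas phase. For the next single point, from B3LYP-D3(BJ)/def2-SVP to PBE0-D3(BJ)/def2-SVP//B3LYP-D3(BJ)/def2-SVP the barrier, counted from the separated molecules, falls by 1.4 kcal/mol; both barriers are in electronic energy in the gas phase. For the level with a basis set of its own, from B3LYP-D3(BJ)/def2-SVP to M06-2X/6-31G(d)//B3LYP-D3(BJ)/def2-SVP the barrier, counted from the separated molecules, rises by 1.4 kcal/mol; both barriers are in electronic energy in the gas phase. Of the pair on the shared basis set, the first goes like this: from B3LYP-D3(BJ)/def2-SVP to ωB97X-D/def2-TZVP//B3LYP-D3(BJ)/def2-SVP the barrier, counted from the separated molecules, rises by 7.7 kcal/mol; both barriers are in electronic energy in the gas phase. And for its partner, from B3LYP-D3(BJ)/def2-SVP to ωB97M-V/def2-TZVP//B3LYP-D3(BJ)/def2-SVP the barrier, counted from the separated molecules, rises by 5.7 kcal/mol; both barriers are in electronic energy in the gas phase.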